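Question: which molecules meet in this step, which bonds are new on the product side, and what separates its two sides?

The groups at the reacting atoms stand in the drawing: `Cc1ccc([C:4](=[O:8])[CH:9]=[C:1]=[O:7])cc1.C[C:3](C(F)(F)F)=[O:6]>>Cc1ccc([C:4]2=[CH:9][C:1](=[O:7])[O:6][C@:3](C)(C(F)(F)F)[O:8]2)cc1`.

The step drawn here, read from left to right, is a [4+2] cycloaddition of an alpha-oxoketene with a carbonyl compound to a 1,3-dioxin-4-one.

On the left side, the alpha-oxoketene carries its ketone carbon C4, which is double-bonded to O8 and bears a benzene ring with a methyl group para to C4. C9, with one hydrogen, links C4 to the ketene carbon C1, which has double bonds to C9 and O7. The carbonyl compound is a ketone: its carbonyl carbon C3 bears a methyl group and a trifluoromethyl group, and O6 is its carbonyl oxygen. On the right side stands one molecule. Two bonds form, O8-C3 and C1-O6, and each joins an atom of the alpha-oxoketene to an atom of the ketone. No pair of atoms bonded on the left is parted on the right. C3-O6 drops to a single bond. O8-C4 drops to a single bond, and C9-C1 drops to a single bond. C4-C9 rises to a double bond. The new ring of the product has six atoms, four carbons and two oxygens. C1 is now the carbon of an ester group, with O7 as its carbonyl oxygen. C3 holds O6 and O8 and is a stereocentre, drawn with one configuration.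

Each reaction energy is the difference between the separate, relaxed molecules of the two sides: what the product side has, less what the reactant side has; energies, geometries and harmonic frequencies alike come from B3LYP-D3(BJ)/def2-SVP, gas phase; throughout this class two molecules become one. The electronic reaction energy of this step, -33.6 kcal/mol, becomes -29.2 kcal/mol with zero-point energy: the correction amounts to +4.4 kcal/mol. Zero-point energy is what vibrations hold even at absolute zero; two molecules end as one, so free motion has turned into further vibrations, and the product side holds more zero-point energy. Class aside, over 22,029 computed steps in which two molecules become one, none larger than 28 non-hydrogen atoms, the middle one of the corrections is +4.5 kcal/mol; four in five stay between +3.4 kcal/mol and +5.6 kcal/mol; so a step of no known class is estimated by its electronic reaction energy plus 4.5 kcal/mol, with 1.1 kcal/mol as the margin. That count is mostly of cycloadditions, though, and a whole class of any kind can lie outside its margin. +5.1 kcal/mol is the median correction of 473 counted steps of this one class; four in five of them lie from +4.4 kcal/mol to +6.4 kcal/mol; this step's own correction lies at the lower end of that range. The class's rule gives a further step's reaction energy with zero-point energy as its electronic reaction energy plus 5.1 kcal/mol, give or take 1.3 kcal/mol, as far as that range reaches from the median; neither margin says how accurate a reaction energy is at this level: each measures the spread of the correction. Worked on this step, the rule by the count of molecules gives -29.1 kcal/mol; computed: -29.2 kcal/mol; 0.1 kcal/mol apart, inside the count's margin of 1.1 kcal/mol. Worked with the class's median, -33.6 kcal/mol plus 5.1 kcal/mol comes to -28.5 kcal/mol, 0.7 kcal/mol from the computed -29.2 kcal/mol, inside the class's margin of 1.3 kcal/mol; of the two the rule by the count of molecules lands nearer.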